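Start with the groups in the drawing: `[CH:5]#[N+:1][S-:6].C[C:7](c1ncco1)=[O:9]>>C[C@@:7]1(c2ncco2)[CH:5]=[N:1][S:6][O:9]1`. The carbonyl carbon C7 carries a methyl group and a ring holding nitrogen and oxygen, and O9 is the carbonyl oxygen. In the other molecule C5 bears one hydrogen and is triply bonded to N1, which carries a positive charge, and N1 is bonded to S6, which carries a negative charge. As drawn, from left to right, this step is a 1,3-dipolar cycloaddition of a nitrile sulfide to a carbonyl group. This way round is computed here as a rival to the other one; whether partners of these two kinds take it in an experiment is not said here. Partner A is `[CH:5]#[N+:1][S-:6]`, which bears N1, C5 and S6, and partner B is `C[C:7](=[O:9])c1ncco1`, which bears C7 and O9.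

The two ends of partner A, C5 and S6, have to reach the two atoms of the carbonyl group. Two bonds form: C5-C7 and S6-O9. C7-O9 drops to a single bond, C5-N1 drops to a double bond, and the ring that closes runs through C7, C5, N1, S6 and O9. A synthetic chemist has a short list of questions here. How far has each new bond come at the top of the climb? What is left of the old multiple bonds at that point? Which partner hands over electrons? What does the step cost, and where does it end?

Take the geometry of the saddle point. The optimised structure has C5-C7 at 1.95 Å and S6-O9 at 2.42 Å at the transition state, and the product end has C5-C7 measuring 1.54 Å at the product end of the path and S6-O9 measuring 1.72 Å. The bond orders are of Wiberg's kind, in the IAO basis and the charges are IAO charges, at B3LYP-D3(BJ)/def2-SVP. In these terms, the bond order of C5-C7 at the transition state, 0.44, is larger than that of S6-O9, 0.29. C5-C7 has covered 47% of the way to its product bond order at the transition state, and S6-O9 has covered 35% of the way to its product bond order. The two bonds being given up stand at a bond order of 2.07 for C5-N1 and a bond order of 1.47 for C7-O9. The pair of new bonds comes with a synchronicity of 0.86 at the transition state, and this is a central transition state. As for the route, the path has a single stage. The saddle point has a single imaginary frequency of 471i cm-1. C5-C7 makes up 89% of the stretching of the two forming bonds in the imaginary mode, and S6-O9 makes up 11% of the stretching of the two forming bonds in the imaginary mode.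

Now the electrons. Partner A has given up 0.23 e of charge at the transition state, and partner B has taken up 0.23 e of charge at the transition state. On the sulfur end, the path runs from S6 with a charge of -0.11 e at the reactant end of the path to S6 with a charge of 0.27 e at the transition state. The frontier orbitals bear on the same question: the gap from the HOMO of partner B to the LUMO of partner A at B3LYP-D3(BJ)/def2-SVP, 6.6 eV, is larger than the gap from the HOMO of partner A to the LUMO of partner B at B3LYP-D3(BJ)/def2-SVP, 4.3 eV.

How high is the climb? Barriers are counted from the complex of the two partners; unless something else is named they are given in electronic energy, in the gas phase, at ωB97M-V/def2-TZVP//B3LYP-D3(BJ)/def2-SVP. The calculation gives a barrier in electronic energy above the complex of the two partners at ωB97M-V/def2-TZVP//B3LYP-D3(BJ)/def2-SVP in the gas phase that comes to 25.0 kcal/mol. And where does the step finish? The path closes with a reaction energy of -17.4 kcal/mol in electronic energy between the minima at the two ends of the path at ωB97M-V/def2-TZVP//B3LYP-D3(BJ)/def2-SVP in the gas phase.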